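`[H]/N=[C:8](\[N:1]=[C:6]=C)[O:9]C`

The bond O9-C6 has to form and the bond C8-O9 has to break in this reaction as drawn: `[H]/N=[C:8](\[N:1]=[C:6]=C)[O:9]C>>C=[C:6]([N:1]=[C:8]=N)[O:9]C`. By its class are meant the steps of two public data sets, computed anew, that share its pattern of bonds formed, broken and changed in order between the same elements.

The reactant is an open chain, with no ring anywhere in it. C8 carries three groups: a nitrogen joined by a double bond and bearing one hydrogen, the oxygen O9 joined by a single bond, and N1 joined by a single bond. O9 has a methyl group on its other side, so the oxygen and that methyl group together make a methoxy group on C8. N1 bears neither hydrogen nor any other group. It links C8 to C6, and its bond to C6 is drawn double. C6 has a second double bond, to a methylene end, which makes N1, C6 and that methylene carbon a ketenimine. C6 carries nothing else.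

In this step the methoxy group changes carbon across N1. The C8-O9 bond breaks and the O9-C6 bond forms. N1-C6 drops to a single bond, and C8-N1 rises to a double bond. At the saddle point the reacting atoms O9, C8, N1 and C6 form a ring of four atoms. The methyl group on O9, the hydrogen on the outer nitrogen and the methylene end take no part in the bond changes. What is new in the product is a carbodiimide around C8, which now bears two double bonds to nitrogen and no oxygen, and an enol ether at C6, which now bears the methoxy group.

Gas phase, electronic energies, barriers from the minimum at the reactant end of the path; the geometries come from B3LYP-D3(BJ)/def2-SVP. From M06-2X/def2-TZVP to ωB97M-V/def2-TZVP this step's barrier goes from 42.9 kcal/mol to 40.8 kcal/mol: by -2.1 kcal/mol. Its class, 72 steps computed alike, has a median of -3.7 kcal/mol for that change, with eight of ten from -4.5 kcal/mol to -2.5 kcal/mol: this step lies over the upper end of that span. In eight of ten or more of these steps the class's median, added to the barrier at M06-2X/def2-TZVP, gave the barrier at ωB97M-V/def2-TZVP to within 1.2 kcal/mol: on a next step of the class computed alike allow for that much. On this step itself 42.9 kcal/mol with the median added gives 39.2 kcal/mol, 1.6 kcal/mol from the 40.8 kcal/mol at ωB97M-V/def2-TZVP: outside that allowance; taken as it is, the barrier at M06-2X/def2-TZVP misses that at ωB97M-V/def2-TZVP by 2.1 kcal/mol; this step is itself among the 72 steps counted.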